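The reactant `[O:9]=[C:6]1[O:2][C:8](c2ccccc2)=[C:3](Cl)[C:4]1=[O:1]` is a five-membered ring with one oxygen atom in it. Chlorine sits on C3 and a phenyl group on C8, and these two carbons share the ring's double bond. O2 links C8 to C6, and C6 carries the oxygen O9 outside the ring. C4 carries O1 and stands between C6 and C3.

What leaves the ring, and which bonds have to change? The products are `[C-:6]#[O+:9]` and `[O:1]=[C:4]=[C:3](Cl)[C:8](=[O:2])c1ccccc1`, so C6 departs with O9. O2-C6 and C6-C4 break in the same step. O2-C8 rises to a double bond, and so does C4-C3, while C3-C8 drops to a single bond. C6-O9 rises to a triple bond.

Where do the structures of this step come from? The saddle point and the minima on both sides were optimised at B3LYP-D3(BJ)/def2-SVP in the gas phase. Every other level here is a single point on those geometries. This leaves three questions open. How high is the barrier at the level of the geometry? What do the other levels give for this saddle point? How far does each of them stand from the geometry's own level?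

Start with the height of the barrier. Energies are given in electronic energy at B3LYP-D3(BJ)/def2-SVP in the gas phase, unless something else is named, and a barrier is counted from the reactant at its lowest located minimum. For this step, the calculation finds a barrier in electronic energy above the reactant at its lowest located minimum at B3LYP-D3(BJ)/def2-SVP in the gas phase that comes to 35.5 kcal/mol.

What do the other two levels give for this saddle point? The next calculation assigns it a barrier in electronic energy above the reactant at its lowest located minimum at B3LYP/6-31G(d)//B3LYP-D3(BJ)/def2-SVP in the gas phase that comes to 34.9 kcal/mol. The remaining one yields a barrier in electronic energy above the reactant at its lowest located minimum at B3LYP-D3(BJ)/def2-TZVP//B3LYP-D3(BJ)/def2-SVP in the gas phase that comes to 31.8 kcal/mol.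

What does the whole step cost, from the ring to the two separate products? The step carries a 29.1 kcal/mol reaction energy in electronic energy between the separate, relaxed molecules of the two sides at B3LYP-D3(BJ)/def2-SVP in the gas phase. The next entry for the same two sides is a 25.0 kcal/mol reaction energy in electronic energy between the separate, relaxed molecules of the two sides at B3LYP/6-31G(d)//B3LYP-D3(BJ)/def2-SVP in the gas phase. The remaining one is a 21.2 kcal/mol reaction energy in electronic energy between the separate, relaxed molecules of the two sides at B3LYP-D3(BJ)/def2-TZVP//B3LYP-D3(BJ)/def2-SVP in the gas phase.

That leaves the barrier at each level against the level of the geometry, taken in the same order. Going from B3LYP-D3(BJ)/def2-SVP to B3LYP/6-31G(d)//B3LYP-D3(BJ)/def2-SVP, in electronic energy in the gas phase, moves the barrier, counted from the reactant at its lowest located minimum, by 0.6 kcal/mol, which counts as about the same. The remaining level has a shift of its own: going from B3LYP-D3(BJ)/def2-SVP to B3LYP-D3(BJ)/def2-TZVP//B3LYP-D3(BJ)/def2-SVP, in electronic energy in the gas phase, lowers the barrier, counted from the reactant at its lowest located minimum, by 3.7 kcal/mol.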